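On seeing `CCC[C:6]1=[CH:3][CH:4]=[CH:2][C@@:8]1(C)[CH:5]=O>>CCC[C:6]1=[C:8](C)[C@H:2]([CH:5]=O)[CH:4]=[CH:3]1`, the first thought is of a group moving around a ring.

As drawn, from left to right, this step is a [1,5]-sigmatropic shift of an acyl group around a cyclopentadiene ring.

What can be read off the drawing? The ring has five atoms: C8, C2, C4, C3 and C6. C6 bears the propyl group. C8 is the saturated ring carbon of the reactant, and it carries the methyl group and the formyl group, whose carbon is C5. C2 is the ring neighbour of C8 and holds one hydrogen. C5-C8 breaks and C5-C2 forms in the same step. C8-C6 and C4-C3 rise to double bonds, while C3-C6 and C2-C4 drop to single bonds. In the product C8 keeps its methyl group and C2 bears the formyl group.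

Which way should the step lean? The forecaster reasoned that the product would gain the more heavily substituted ring alkene. It reasoned that the reactant would also give up a quaternary carbon with two substituents on it. The forecaster concluded that the step should run downhill.

How high should the barrier be? The forecaster judged that an acyl group should be a good migrator. It pictured the carbonyl pi system taking up electron density from the diene at the transition state. The barrier was thought to lie well beneath that of a simple alkyl shift. It was also thought to lie somewhat beneath that of a hydrogen shift in the same ring.

What should the saddle point look like? The forecaster pictured C5 bridging C8 and C2 through two partial bonds. The forecaster reasoned that a downhill step should have an early transition state. The breaking bond C5-C8 should then still be fairly short, and the forming bond C5-C2 should be somewhat longer.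

Now to the calculation, and to the energies of the step. Unless something else is named, barriers are counted from the reactant at its lowest located minimum and given in enthalpy, in the gas phase, at M06-2X/def2-TZVP//B3LYP-D3(BJ)/def2-SVP. The two ends of the step come first. The calculation arrives at a reaction energy that comes to -0.3 kcal/mol in enthalpy between the reactant and the product, each at its lowest located minimum at M06-2X/def2-TZVP//B3LYP-D3(BJ)/def2-SVP in the gas phase.

Next comes the pass between those two ends. The transition state has a single imaginary frequency of 471i cm-1, and the path has a single stage. The climb to it comes out as a barrier of 12.2 kcal/mol in enthalpy above the reactant at its lowest located minimum at M06-2X/def2-TZVP//B3LYP-D3(BJ)/def2-SVP in the gas phase. The blind forecast of 21.0 kcal/mol for the barrier in enthalpy above the reactant at its lowest located minimum at M06-2X/def2-TZVP//B3LYP-D3(BJ)/def2-SVP in the gas phase was 8.8 kcal/mol too high.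

How long are the two partial bonds at the saddle point? The bond that breaks is the place to begin. The reactant end of the path has a C5-C8 distance of 1.55 Å at the reactant end of the path. The optimised structure then has a C5-C8 distance of 1.84 Å at the transition state. The forecast of 2.10 Å for C5-C8 was 0.26 Å too long.

The new bond is the next question. The product end of the path has a C5-C2 distance of 1.53 Å at the product end of the path. The optimised saddle structure has a C5-C2 distance of 1.83 Å at the transition state. The forecast of 2.22 Å for C5-C2 was 0.39 Å too long. C5-C2 at the transition state, 1.83 Å, and C5-C8, 1.84 Å, are about the same.

What has happened in the ring by then? Charges are IAO charges and bond orders are Wiberg bond orders in the IAO basis, at B3LYP-D3(BJ)/def2-SVP. The ring bonds that end up double show a bond order of 1.25 for C8-C6 at the transition state and a bond order of 1.44 for C4-C3. The ring bonds that end up single show a bond order of 1.30 for C2-C4 and a bond order of 1.41 for C3-C6.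

How far has the shift itself come at the top of the pass? The two bonds at C5 carry a bond order of 0.48 for C5-C2 and a bond order of 0.46 for C5-C8. The motion across the pass involves both of them: of the stretching of the two forming and breaking bonds in the imaginary mode, C5-C2 makes up 52%, and of the stretching of the two forming and breaking bonds in the imaginary mode, C5-C8 makes up 48%. C5-C2 has made 49% of its change in bond order at the transition state, and C5-C8 has made 51% of its change in bond order. On average the two forming and breaking bonds stand at 50% of their change in bond order. The blind forecast that the transition state would be early does not hold: the saddle point is central.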